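Study notes on one step. What the forecaster could see: the structures, the bonds that change, the level, the medium and what was asked. What it could not see: any number from the calculation.

The step as drawn: `c1c(c(C(=O)N[C@@H]2C[N:5](CC2)CC)cc(Cl)c1NC)OC.C[CH2:4][Br:6]>>C([N+:5]1(CC[C@@H](C1)NC(c1c(OC)cc(NC)c(Cl)c1)=O)[CH2:4]C)C.[Br-:6]`

The change drawn is a substitution of halide by a tertiary amine.

The substrate holds a five-membered ring with one nitrogen, and that nitrogen carries an ethyl group. This ring nitrogen is N5. In the bromoethane, C4 is the methylene carbon and bears Br6. N5-C4 forms and C4-Br6 breaks. In the product N5 carries a positive charge and four carbon substituents, and Br6 stands alone as bromide.

The forecaster reasoned that two neutral molecules meet in a strongly dipolar transition state. It expected the growing charge separation to get no outside stabilisation, and it expected the barrier to pay for that. The forecaster judged N5 a good nucleophile. It reasoned that three alkyl substituents would make N5 electron-rich and that the ring would leave its lone pair fairly exposed. The forecaster thought that the ethyl group on N5 and the methyl group on C4 would hinder the backside approach somewhat. It expected bromide to be a good leaving group. It reasoned that the amide hydrogen on the ring substituent could give the departing bromide some electrostatic stabilisation. The forecaster reasoned that the free energy barrier would be an electronic barrier plus the cost of bringing two molecules together at standard pressure. For the geometry, the forecaster expected C4-Br6 to be well stretched at the saddle point. It expected N5-C4 to be fairly advanced there and expected it to stay longer than a finished bond.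

Now the calculation.

The source of the energies and structures is OrbMol v2, a neural network potential.

Gas-phase free energy (298 K and 1 atm, low modes treated after Grimme) is meant, measured from the separated molecules, unless noted.

For this step the computation finds a barrier of 35.8 kcal/mol. The blind forecast of 30.0 kcal/mol for the barrier ended up 5.8 kcal/mol too low. The path began from one initial conformer.

Next, the bonding. GFN2-xTB yielded charges and Wiberg bond orders. The computed structure has N5-C4 with a bond order of 0.33 at the saddle point and C4-Br6 with a bond order of 0.55.

Then the distances, with the forming bond up now. The calculation yields an N5-C4 separation of 1.50 Å at the end of the path, next to N5-C4 at 2.04 Å at the saddle point. The guess of 2.03 Å for N5-C4 proved 0.01 Å too short.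

The breaking bond remains. The optimised structures give a C4-Br6 distance of 1.96 Å at the reactant end of the path, next to C4-Br6 at 2.50 Å at the saddle point. The guess of 2.55 Å for C4-Br6 was 0.05 Å too long. The potential imitates ωB97M-V in def2-TZVPD.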